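Let us begin with what the forecaster could see: the drawn structures, the bonds that change, the level and the medium. What it could not see was any number from the calculation. Here is what it had in front of it, as we write it on the board: `CC(C)CC[N:1](C)C.[CH3:7][F:8]>>CC(C)CC[N+:1](C)(C)[CH3:7].[F-:8]`. The step drawn here, read from left to right, is a Menshutkin reaction (an amine with an alkyl halide). Partner A is `CC(C)CC[N:1](C)C`, which bears N1, and partner B is `[CH3:7][F:8]`, which bears C7 and F8. On the left stand two neutral molecules. N1 carries two methyl groups and a branched chain of five carbons, and C7 is a methyl carbon bearing F8. On the right N1 carries a formal positive charge with four carbons around it, and F8 stands alone as an anion. N1-C7 forms and C7-F8 breaks.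

Now let us follow the forecaster. It reasoned that F8 would be a poor leaving group. The forecaster thought the carbon-fluorine bond would be short and strong. It judged that this feature would dominate the barrier and push it up. The forecaster concluded that a poor leaving group and a charge-separating step would place the transition state late. C7-F8 was thought to stretch well beyond its normal length, since fluoride should be largely detached before the separating charges find stabilisation. The forecaster pictured N1-C7 as correspondingly well developed, short of the final bond but clearly bonding.

Now we open the calculation and walk along the path. The path runs in one stage, and its saddle point carries a single imaginary frequency of 586i cm-1. Which bonds move in that mode? Of the stretching of the two forming and breaking bonds in the imaginary mode, N1-C7 makes up 48%, and of the stretching of the two forming and breaking bonds in the imaginary mode, C7-F8 makes up 52%.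

We take the fluorine end of the step next. The path opens with a C7-F8 distance of 1.41 Å at the reactant end of the path, and the optimised structure then shows a C7-F8 distance of 1.82 Å at the transition state. The forecast of 1.90 Å for C7-F8 was 0.08 Å too long, which counts as a hit. On the nitrogen side we keep an N1-C7 distance of 1.50 Å at the product end of the path in mind, and the saddle point shows an N1-C7 distance of 2.06 Å at the transition state. The forecast of 2.00 Å for N1-C7 was 0.06 Å too short, which counts as a hit.

What do those lengths mean for the bonds themselves? The charges are IAO charges and the bond orders are of Wiberg's kind, in the IAO basis, at B3LYP-D3(BJ)/ma-def2-SVP (with p functions on hydrogen). The same structure carries a bond order of 0.41 for N1-C7 at the transition state beside a bond order of 0.43 for C7-F8. N1-C7 has covered 42% of the way to its product bond order, and C7-F8 has covered 50% of the way to its product bond order. The two forming and breaking bonds have made 46% of their change in bond order on average. On the look of the saddle point as a whole, the blind forecast that the transition state would be late does not hold: this is a central transition state.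

Now we follow the charge atom by atom. On fluorine we set F8 with a charge of -0.38 e at the reactant end of the path beside F8 with a charge of -0.69 e at the transition state. On nitrogen we set N1 with a charge of -0.25 e at the reactant end of the path beside N1 with a charge of -0.11 e at the transition state. On the carbon between them we have C7 with a charge of -0.08 e at the reactant end of the path and C7 with a charge of -0.14 e at the transition state. Counted by molecule, partner A has given up 0.32 e of charge at the transition state, and partner B has taken up 0.32 e of charge at the transition state.

Next we look at the frontier orbitals of the two isolated partners. On the board go the HOMO of partner A at -5.7 eV at B3LYP-D3(BJ)/ma-def2-SVP (with p functions on hydrogen) and the LUMO of partner B at 0.4 eV at B3LYP-D3(BJ)/ma-def2-SVP (with p functions on hydrogen). The gap from the HOMO of partner B to the LUMO of partner A at B3LYP-D3(BJ)/ma-def2-SVP (with p functions on hydrogen), 9.9 eV, is larger than the gap from the HOMO of partner A to the LUMO of partner B at B3LYP-D3(BJ)/ma-def2-SVP (with p functions on hydrogen), 6.1 eV.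

Only now do we write down energies. Barriers are counted from the complex of the two partners; the geometries were optimised in that medium too; unless something else is named they are given in electronic energy, in a conductor-like polarizable continuum model of acetonitrile, at ωB97M-V/def2-TZVP//B3LYP-D3(BJ)/ma-def2-SVP (with p functions on hydrogen). Each partner pays to reach the geometry of the saddle point, and we ask how much each pays. The electronic distortion energy of partner A at B3LYP-D3(BJ)/ma-def2-SVP (with p functions on hydrogen) in a conductor-like polarizable continuum model of acetonitrile, 1.7 kcal/mol, is smaller than that of partner B, 29.4 kcal/mol. Across from that cost stands an electronic interaction energy of -16.7 kcal/mol between the two distorted partners at the transition state at B3LYP-D3(BJ)/ma-def2-SVP (with p functions on hydrogen) in a conductor-like polarizable continuum model of acetonitrile.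

What does the medium do for the climb? Going from the gas phase to a conductor-like polarizable continuum model of acetonitrile at B3LYP-D3(BJ)/ma-def2-SVP (with p functions on hydrogen), both on the geometries optimised in a conductor-like polarizable continuum model of acetonitrile, in electronic energy, lowers the barrier, counted from the separated molecules, by 13.2 kcal/mol. And what of the two ends of the path? Here the calculation arrives at a reaction energy in electronic energy between the minima at the two ends of the path at ωB97M-V/def2-TZVP//B3LYP-D3(BJ)/ma-def2-SVP (with p functions on hydrogen) in a conductor-like polarizable continuum model of acetonitrile that comes to -2.0 kcal/mol.

That leaves the height of the saddle point itself, which we read across several levels. Keeping the structures of the saddle point and of the minima on both sides as B3LYP-D3(BJ)/ma-def2-SVP (with p functions on hydrogen) gave them, the barrier in electronic energy above the complex of the two partners in a conductor-like polarizable continuum model of acetonitrile is 15.4 kcal/mol at B3LYP-D3(BJ)/ma-def2-SVP (with p functions on hydrogen), 17.4 kcal/mol at B3LYP-D3(BJ)/def2-TZVP, 22.1 kcal/mol at M06-2X/def2-TZVP, 19.8 kcal/mol at PBE0-D3(BJ)/def2-TZVP and 20.5 kcal/mol at ωB97M-V/def2-TZVP. The blind forecast of 33.0 kcal/mol for the barrier in electronic energy above the complex of the two partners at ωB97M-V/def2-TZVP//B3LYP-D3(BJ)/ma-def2-SVP (with p functions on hydrogen) in a conductor-like polarizable continuum model of acetonitrile was 12.5 kcal/mol too high. The def2-TZVP basis has no diffuse functions, and so puts the fluoride ion too high in energy. B3LYP-D3(BJ)/ma-def2-SVP has them, and is the better guide here: it gives this step an electronic reaction energy of -11.8 kcal/mol between the two ends of the path.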